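The bonds come first, so I write the step down: `CC[C:4](=O)[O:3]/[C:6](C)=[N:2]/c1cccc([N+](=O)[O-])c1>>CC[C:4](=O)[N:2](c1cccc([N+](=O)[O-])c1)[C:6](C)=[O:3]`. N2-C4 forms. O3-C4 breaks. As drawn, from left to right, this step is a Mumm rearrangement.

I read the two sides. C4 is the carbonyl carbon of the propanoyl group, and it passes from O3 to N2. C6-O3 rises to a double bond. C6-N2 drops to a single bond. The nitrophenyl ring stays on N2, and the methyl group stays on C6.

I work from one set of structures: the saddle point and the minima on both sides, optimised at B3LYP-D3(BJ)/def2-SVP in gas phase. Every other level is a single point on those structures. Two questions are open. How high is the barrier at each level? How far does each value lie from the one at the geometry's own level?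

One convention for the energies: what follows is electronic energy at B3LYP-D3(BJ)/def2-SVP in the gas phase, with each barrier counted from the reactant at its lowest located minimum, wherever nothing else is named. My starting value is a barrier of 16.8 kcal/mol at B3LYP-D3(BJ)/def2-SVP in the gas phase, in electronic energy, above the reactant at its lowest located minimum.

What is left once the dispersion term comes off? The calculation yields a barrier of 18.9 kcal/mol at B3LYP/def2-SVP//B3LYP-D3(BJ)/def2-SVP in the gas phase, in electronic energy, above the reactant at its lowest located minimum.

Now the dispersion term goes back on and I change the basis set. One choice brings a barrier of 16.4 kcal/mol at B3LYP-D3(BJ)/6-31G(d)//B3LYP-D3(BJ)/def2-SVP in the gas phase, in electronic energy, above the reactant at its lowest located minimum. The other brings a barrier of 16.6 kcal/mol at B3LYP-D3(BJ)/def2-TZVP//B3LYP-D3(BJ)/def2-SVP in the gas phase, in electronic energy, above the reactant at its lowest located minimum.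

Then I change the functional and take the same two basis sets in turn. I get a barrier of 21.7 kcal/mol at M06-2X/6-31G(d)//B3LYP-D3(BJ)/def2-SVP in the gas phase, in electronic energy, above the reactant at its lowest located minimum. Next I get a barrier of 21.6 kcal/mol at M06-2X/def2-TZVP//B3LYP-D3(BJ)/def2-SVP in the gas phase, in electronic energy, above the reactant at its lowest located minimum.

Where does the product lie at each level? I keep the same order. My starting point is a -13.1 kcal/mol reaction energy at B3LYP-D3(BJ)/def2-SVP in the gas phase, in electronic energy, between the reactant and the product, each at its lowest located minimum. With the dispersion term off, I have a -10.1 kcal/mol reaction energy at B3LYP/def2-SVP//B3LYP-D3(BJ)/def2-SVP in the gas phase, in electronic energy, between the reactant and the product, each at its lowest located minimum. With it back on, the two other basis sets bring a -12.0 kcal/mol reaction energy at B3LYP-D3(BJ)/6-31G(d)//B3LYP-D3(BJ)/def2-SVP in the gas phase, in electronic energy, between the reactant and the product, each at its lowest located minimum. The second of them brings a -11.1 kcal/mol reaction energy at B3LYP-D3(BJ)/def2-TZVP//B3LYP-D3(BJ)/def2-SVP in the gas phase, in electronic energy, between the reactant and the product, each at its lowest located minimum. The other functional opens with a -11.1 kcal/mol reaction energy at M06-2X/6-31G(d)//B3LYP-D3(BJ)/def2-SVP in the gas phase, in electronic energy, between the reactant and the product, each at its lowest located minimum. It closes with a -10.3 kcal/mol reaction energy at M06-2X/def2-TZVP//B3LYP-D3(BJ)/def2-SVP in the gas phase, in electronic energy, between the reactant and the product, each at its lowest located minimum.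

Now I return to the barriers and set each one against the geometry's own level. The dispersion term comes up again. At B3LYP-D3(BJ)/def2-SVP, in electronic energy, the D3(BJ) dispersion term lowers the barrier, counted from the reactant at its lowest located minimum, by 2.1 kcal/mol.

I go on to the basis sets. Set against B3LYP-D3(BJ)/def2-SVP, B3LYP-D3(BJ)/6-31G(d)//B3LYP-D3(BJ)/def2-SVP moves the barrier, counted from the reactant at its lowest located minimum, by 0.4 kcal/mol: the two values count as about the same; both barriers are in electronic energy in the gas phase. Set against B3LYP-D3(BJ)/def2-SVP, B3LYP-D3(BJ)/def2-TZVP//B3LYP-D3(BJ)/def2-SVP moves the barrier, counted from the reactant at its lowest located minimum, by 0.2 kcal/mol: the two values count as about the same; both barriers are in electronic energy in the gas phase.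

The other functional remains. Set against B3LYP-D3(BJ)/def2-SVP, M06-2X/6-31G(d)//B3LYP-D3(BJ)/def2-SVP raises the barrier, counted from the reactant at its lowest located minimum, by 4.9 kcal/mol; both barriers are in electronic energy in the gas phase. Then, with its second basis set, set against B3LYP-D3(BJ)/def2-SVP, M06-2X/def2-TZVP//B3LYP-D3(BJ)/def2-SVP raises the barrier, counted from the reactant at its lowest located minimum, by 4.8 kcal/mol; both barriers are in electronic energy in the gas phase.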